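In `C/[C:4](=[N:6]\O)[C:9](=[O:5])[NH2:7]>>C[C:4]([N:6](O)[NH2:7])=[C:9]=[O:5]`, the bond to be made is N7-N6 and the bond to be broken is C9-N7. The steps classed with this one are steps that start from one molecule, taken from a public data set and computed anew; they share one pattern of bonds with it: a nitrogen-nitrogen bond forms, a carbon-nitrogen bond breaks, a carbon-carbon single bond becomes a double bond and a carbon-nitrogen double bond becomes a single bond. For the class it counts which bonds change and which of them share an atom, nothing else in the molecule; no member has more than 9 non-hydrogen atoms. The reactant is an oxime: C4 carries a methyl group, is joined by a double bond to N6 and by a single bond to the carbonyl carbon C9, and N6 bears a hydroxyl group. C9 belongs to a primary amide, holding O5 through a double bond and N7 through a single bond, and N7 carries two hydrogens. The atoms N7, C9, C4 and N6 run as an open chain in this order, with no bond between its two end atoms, so the new bond links N7 to the nitrogen that bears the hydroxyl group. C4-N6 drops to a single bond and C9-C4 rises to a double bond. The product is a ketene: C9 now bears only C4 and O5, each through a double bond, and C4 bears the methyl group and N6. N6 now has three single bonds, to C4, to the hydroxyl oxygen and to the amino nitrogen N7. Barriers from the minimum at the reactant end of the path, in electronic energy, in the gas phase, on geometries optimised at B3LYP-D3(BJ)/def2-SVP. This step's barrier reads 84.0 kcal/mol at B3LYP-D3(BJ)/def2-SVP and 85.9 kcal/mol at ωB97M-V/def2-TZVP, a move by +1.9 kcal/mol. Of its class 67 steps are computed alike: for them that move has a median of +2.0 kcal/mol, and eight of ten lie between -0.9 kcal/mol and +4.8 kcal/mol: this step lies inside that span. Here the allowance outweighs the class's median move, +2.0 kcal/mol; what carries over to a next step computed alike is the barrier at B3LYP-D3(BJ)/def2-SVP plus the class's median, with an allowance of 2.9 kcal/mol, as an estimate of the barrier at ωB97M-V/def2-TZVP: eight of ten or more of the counted steps lay inside. This step itself: 84.0 kcal/mol at B3LYP-D3(BJ)/def2-SVP against 85.9 kcal/mol at ωB97M-V/def2-TZVP, 1.9 kcal/mol apart; with the median added 86.0 kcal/mol, 0.1 kcal/mol apart: within the allowance. The 67 steps counted include this step.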